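How high is the barrier of this step, and how much does its value depend on the level of theory?

Start with the bonds, read off the drawn step: `Fc1ccc(-c2cc[n:4][c:6]([N:1]=[N+:7]=[N-:2])c2)cc1>>Fc1ccc(-c2cc[n:4]3[n:2][n:7][n:1][c:6]3c2)cc1`. One new bond has to be made: N4-N2 forms. Nothing has to be broken as drawn, and every other atom keeps its neighbours. In the reactant the azide chain is attached to C6 and runs through N1 and N7 to N2, with the formal positive charge on N7 and the formal negative charge on N2. N4 is the ring nitrogen next to C6, and N2 stands four bonds from it along the path through N7, N1 and C6. Joining those two ends closes a five-membered ring of N4, N2, N7, N1 and C6, which shares N4 and C6 with the six-membered ring. The product as drawn carries no formal charges, and the fluorophenyl group stays on its ring carbon on both sides. The step drawn here, read from left to right, is an azide-tetrazole ring closure.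

The saddle point of this step and the minima on both sides were optimised at B3LYP-D3(BJ)/def2-SVP, and every other level in this answer is a single point on those geometries. That leaves three things open. How high is the barrier at the level where the geometries were found? What do the other levels give? And how far does each of them stand from the geometry's own level?

For all that comes, energies are given in electronic energy at B3LYP-D3(BJ)/def2-SVP in the gas phase, unless something else is named, and a barrier is counted from the reactant at its lowest located minimum. The optimisation level itself brings a barrier in electronic energy above the reactant at its lowest located minimum at B3LYP-D3(BJ)/def2-SVP in the gas phase that comes to 20.6 kcal/mol. The next single point, in the same basis set, brings a barrier in electronic energy above the reactant at its lowest located minimum at B3LYP/def2-SVP//B3LYP-D3(BJ)/def2-SVP in the gas phase that comes to 21.3 kcal/mol. Two other basis sets come next, with a barrier in electronic energy above the reactant at its lowest located minimum at B3LYP-D3(BJ)/6-31G(d)//B3LYP-D3(BJ)/def2-SVP in the gas phase that comes to 17.9 kcal/mol and then a barrier in electronic energy above the reactant at its lowest located minimum at B3LYP-D3(BJ)/def2-TZVP//B3LYP-D3(BJ)/def2-SVP in the gas phase that comes to 20.5 kcal/mol. Two further names remain. The one brings a barrier in electronic energy above the reactant at its lowest located minimum at ωB97M-V/def2-TZVP//B3LYP-D3(BJ)/def2-SVP in the gas phase that comes to 20.1 kcal/mol, and the other a barrier in electronic energy above the reactant at its lowest located minimum at ωB97X-D/def2-SVP//B3LYP-D3(BJ)/def2-SVP in the gas phase that comes to 22.0 kcal/mol.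

Now the two ends of the step, in the same order of levels. The calculation arrives at a reaction energy in electronic energy between the separate, relaxed molecules of the two sides at B3LYP-D3(BJ)/def2-SVP in the gas phase that comes to 1.5 kcal/mol. Next stands a reaction energy in electronic energy between the separate, relaxed molecules of the two sides at B3LYP/def2-SVP//B3LYP-D3(BJ)/def2-SVP in the gas phase that comes to 2.3 kcal/mol. The two other basis sets bring a reaction energy in electronic energy between the separate, relaxed molecules of the two sides at B3LYP-D3(BJ)/6-31G(d)//B3LYP-D3(BJ)/def2-SVP in the gas phase that comes to -1.9 kcal/mol and a reaction energy in electronic energy between the separate, relaxed molecules of the two sides at B3LYP-D3(BJ)/def2-TZVP//B3LYP-D3(BJ)/def2-SVP in the gas phase that comes to 1.6 kcal/mol. The last pair consists of a reaction energy in electronic energy between the separate, relaxed molecules of the two sides at ωB97M-V/def2-TZVP//B3LYP-D3(BJ)/def2-SVP in the gas phase that comes to -4.1 kcal/mol and a reaction energy in electronic energy between the separate, relaxed molecules of the two sides at ωB97X-D/def2-SVP//B3LYP-D3(BJ)/def2-SVP in the gas phase that comes to -2.5 kcal/mol.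

Back to the barrier, for the distances from the geometry's own level. Take the dispersion term to begin with: at B3LYP-D3(BJ)/def2-SVP, in electronic energy, the D3(BJ) dispersion term moves the barrier, counted from the reactant at its lowest located minimum, by 0.7 kcal/mol, which counts as about the same. Then come the basis sets. Set against B3LYP-D3(BJ)/def2-SVP, B3LYP-D3(BJ)/6-31G(d)//B3LYP-D3(BJ)/def2-SVP lowers the barrier, counted from the reactant at its lowest located minimum, by 2.8 kcal/mol, both in electronic energy in the gas phase. In the same way, set against B3LYP-D3(BJ)/def2-SVP, B3LYP-D3(BJ)/def2-TZVP//B3LYP-D3(BJ)/def2-SVP moves the barrier, counted from the reactant at its lowest located minimum, by 0.1 kcal/mol, which counts as about the same, both in electronic energy in the gas phase. The remaining two names close the round. Set against B3LYP-D3(BJ)/def2-SVP, ωB97M-V/def2-TZVP//B3LYP-D3(BJ)/def2-SVP moves the barrier, counted from the reactant at its lowest located minimum, by 0.5 kcal/mol, which counts as about the same, both in electronic energy in the gas phase. And finally, set against B3LYP-D3(BJ)/def2-SVP, ωB97X-D/def2-SVP//B3LYP-D3(BJ)/def2-SVP raises the barrier, counted from the reactant at its lowest located minimum, by 1.4 kcal/mol, both in electronic energy in the gas phase.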